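Here is the step. `[Rh+2:4]<-1<-2<-3<-4(<-[n:2]5ncccc5-c5[cH:5]sc(Nc6ccc(cn6)Cl)n5)([O:1]C(=[O:3])C)<-[c]5([c-]4([c]3([c]1([c]52C)C)C)C)C>>[Rh+2:4]<-1<-2<-3<-4<-5([c:5]6sc(nc6-c6[n:2]1nccc6)Nc1ccc(Cl)cn1)(<-[c]1(C)[c]5(C)[c-]4([c]3(C)[c]12C)C)<-[O:1]=C(C)[OH:3]` I start at the chlorine on the pyridine ring. That ring hangs on an amine nitrogen. The amine nitrogen sits on the thiazole carbon between sulfur and the ring nitrogen. I keep walking round the thiazole. One carbon carries the pyridazine. Its neighbour is C5, which holds H5 and has sulfur on its other side. From the pyridazine I step to N2, and N2 sits on Rh4. I have reached the metal. At the start Rh4 carries pentamethylcyclopentadienyl and acetate. The acetate sits on Rh4 through O1, and O3 stands free. The drawing leaves it out, but at the start C5 is in contact with Rh4. As drawn, Rh4-C5 and H5-O3 form, and C5-H5 breaks. The step is a carbon-hydrogen cleavage at rhodium in which a bound carboxylate takes the hydrogen. Opening the carboxylate chelate comes before this step and is not in the barrier. A neural network potential named OrbMol v2 produced energies and geometries. The complex is a cation with one charge, taken without a counterion.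

Given a note on the starting form, the drawing and the kind of step, and no number, the forecaster took the metal for a cationic, electron-poor rhodium under a bulky, strongly donating ring. The forecaster saw N2 holding the thiazole next to the metal, and O3 free to swing toward H5. Because C5 already touched Rh4, much of the cost of approach seemed paid. C5 looked like the most electron-rich position of the thiazole, helped by the sulfur beside it and the amino group, and its hydrogen looked fairly acidic, so the forecaster judged the transfer easy and concerted. Closing the metallacycle beneath the crowded ring was counted as some strain, with no charge separation to pay for. The saddle point was pictured as early to central, with H5 shared but nearer C5 than O3, and with the metal already near bonding to C5. The strong new bond from rhodium to the thiazole carbon was weighed against the loss of the anionic acetate donor, which left a mildly downhill step.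

OrbMol v2 aims to copy ωB97M-V/def2-TZVPD, and a small network trained at this level on similar steps corrected the electronic energies. Zero-point energy is not part of the electronic energies, and a hydrogen moves in this step. Counting starts at the starting form, with gas-phase electronic energy. The profile opens with a climb of 7.3 kcal/mol to the saddle point. One starting conformer stands behind the barrier. The forecast of 12.0 kcal/mol for the barrier lay 4.7 kcal/mol too high. Counted from the start, the final form is 6.8 kcal/mol lower. The guess for end minus start, -4.0 kcal/mol, came out 2.8 kcal/mol too high. I also note a return barrier of 14.1 kcal/mol.

Now the metal. How far has it come? Rh4-C5 reads 2.20 Å in the transition structure, against 2.44 Å at the start and 2.04 Å at the end. The guess of 2.20 Å for Rh4-C5 at the saddle point met the computed value. Next the hydrogen. Where does it sit? At the start C5-H5 is 1.08 Å, at the transition state 1.30 Å. For C5-H5 at the transition state the forecast was 1.33 Å, 0.03 Å too long. H5-O3 passes from 1.32 Å at the saddle to 0.99 Å at the end. How straight is the transfer? At the saddle point the angle C5-H5-O3 comes to 174°. What does the acetate do on the metal? At the transition state Rh4-O1 comes to 2.10 Å; it is 2.06 Å at the start and 2.19 Å at the end. The angle O1-Rh4-C5 measures 96° in the transition structure. At the end the new metallacycle runs through Rh4, C5, the thiazole carbon beside it, the pyridazine carbon and N2. At the transition state the angle N2-Rh4-C5 is 78°, at the end 77°.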